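The 2-pyridyl member: `[CH3:3][OH:5].CC(C)(c1ccccn1)[CH:9]=[O:6]>>[CH2:3]=[O:5].CC(C)(c1ccccn1)[CH2:9][OH:6]`. The 3-fluorophenyl member: `[CH3:3][OH:5].CC(C)(c1cccc(F)c1)[CH:9]=[O:6]>>[CH2:3]=[O:5].CC(C)(c1cccc(F)c1)[CH2:9][OH:6]`. One class holds both reactions shown: taken from left to right as drawn, either one is an uncatalysed transfer of two hydrogens from an alcohol to a carbonyl group.

The single change between the two members is one ring: a 2-pyridyl group in the 2-pyridyl member, a 3-fluorophenyl group in the 3-fluorophenyl member. The left-hand side of each reaction holds methanol, with H3 on C3 and H5 on O5, and an aldehyde, whose carbon C9 is double-bonded to O6 and joined to a quaternary carbon bearing two methyl groups and the ring. The right-hand side holds formaldehyde and a primary alcohol, in which C9 bears the former H3 and O6 bears the former H5. The new bonds are H3-C9 and H5-O6; H3-C3 and O5-H5 are gone. C3-O5 rises to a double bond, and C9-O6 drops to a single bond. The ring stands further off from the atoms whose bonds change: on both sides the quaternary carbon lies between it and C9. In the 2-pyridyl member the ring nitrogen is bonded to the ring carbon that carries the quaternary carbon. In the 3-fluorophenyl member the fluorine stands two ring bonds away from that ring carbon.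

Structures are not part of the comparison: reactants and products are those of B3LYP-D3(BJ)/def2-SVP, and so are the harmonic frequencies; lower means further towards the negative; at 1.0 kcal/mol or less apart, two reaction energies are too close to call; only the kind of energy changes; level and medium stay B3LYP-D3(BJ)/def2-SVP and the gas phase; for both members the reaction energy is taken between the separate, relaxed molecules of the two sides, right-hand side less left-hand side; a molecule's zero-point-corrected energy takes in, beside the electronic energy, the energy that its harmonic vibrations keep at absolute zero. The 2-pyridyl member's reaction energy in electronic energy amounts to 0.4 kcal/mol, the 3-fluorophenyl member's to 4.2 kcal/mol; the 2-pyridyl member's reaction energy is the lower of the two, by 3.8 kcal/mol. In the zero-point-corrected energy the 2-pyridyl member shows a reaction energy of 0.6 kcal/mol, the 3-fluorophenyl member one of 4.0 kcal/mol; the 2-pyridyl member's reaction energy is the lower of the two, by 3.4 kcal/mol. Run the 3-fluorophenyl member's reaction forwards and the 2-pyridyl member's backwards, on paper: the energy of that exchange is the 3-fluorophenyl member's reaction energy less the 2-pyridyl member's. From electronic energy to the zero-point-corrected energy, +0.2 kcal/mol is the shift of the 2-pyridyl member's reaction energy and -0.2 kcal/mol that of the 3-fluorophenyl member's: the difference goes from +3.8 kcal/mol to +3.4 kcal/mol, a change of 0.4 kcal/mol. Within the class (242 counted pairs from 215 reactions), the median sizes are 0.3 kcal/mol for the shift of a reaction energy and 0.2 kcal/mol for the change of a difference; in eight pairs out of ten the change stays at 0.4 kcal/mol or less; ranking is possible in electronic energy for 153 pairs: in the zero-point-corrected energy the ranking comes out the same in 145, opposite in none, too close to call in 8; this pair was itself counted. Given a further pair from this class, estimate the difference in the zero-point-corrected energy by the one in electronic energy; eight times out of ten the two lie within 0.4 kcal/mol; of the 153 ranked pairs the ranking survives in 145; for a single reaction energy the median shift is 0.3 kcal/mol, above the difference's 0.2 kcal/mol yet under two times that; agreement between the two settings is counted; the accuracy of the harmonic treatment is a separate matter. In this pair the difference changes by 0.4 kcal/mol, within the rule's 0.4 kcal/mol; in electronic energy as in the zero-point-corrected energy, the lower reaction energy belongs to the 2-pyridyl member.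

How often such an estimate holds was counted on some computed cases of the class; for further cases it may hold less often.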